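How far does the barrier of this step depend on the kind of calculation, and what should I allow for on the next step of its kind?

Let us begin with the drawing, `[O:1]=[CH2:9].C[CH2:2][CH:8](CN)[OH:5]>>NC[CH:8]=[O:5].C[CH2:2][CH2:9][OH:1]`: on C8 of the amino alcohol sit the hydroxyl oxygen O5, one hydrogen and an aminomethyl group, and its neighbour C2 is a methylene carrying a methyl group. The class of this step gathers steps that start from two molecules, drawn from a public data set and recomputed alike, in each of which, as here, a carbon-carbon bond forms, a hydrogen-oxygen bond forms, a carbon-carbon bond breaks, a hydrogen-oxygen bond breaks, a carbon-oxygen single bond becomes a double bond and a carbon-oxygen double bond becomes a single bond. For the class it counts which bonds change and which of them share an atom, nothing else in the molecules; no member has more than 10 non-hydrogen atoms.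

Now to your step. The partners are formaldehyde, `[CH2:9]=[O:1]`, whose C9 bears two hydrogens, and the amino alcohol `C[CH2:2][CH:8]([OH:5])CN`, whose hydroxyl group carries the hydrogen H5. On the carbon side, C2-C8 breaks and C9-C2 forms, which hands the ethyl group from C8 to C9. On the oxygen side, H5-O5 breaks and O1-H5 forms, which hands H5 from O5 to O1. In the same step C8-O5 rises to a double bond and C9-O1 drops to a single bond. At the saddle point the reacting atoms form a ring of six atoms. The products are aminoacetaldehyde, `NC[CH:8]=[O:5]`, with C8 now an aldehyde carbon, and propanol, `C[CH2:2][CH2:9][OH:1]`, with C9 now bearing the ethyl group and a hydroxyl group.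

Both barriers are electronic energies in the gas phase, counted from the separated molecules, on geometries from B3LYP-D3(BJ)/def2-SVP. From B3LYP-D3(BJ)/def2-SVP to ωB97M-V/def2-TZVP this step's barrier goes from 58.2 kcal/mol to 67.3 kcal/mol: by +9.1 kcal/mol. In its class, 119 steps computed alike, the same change comes to +9.9 kcal/mol in the median and to between +7.4 kcal/mol and +12.7 kcal/mol in eight of ten: this step lies inside that span. For a next step of this class computed alike: add the class's median to the barrier at B3LYP-D3(BJ)/def2-SVP and allow for 2.8 kcal/mol: in eight of ten or more of these steps the sum lay that near the barrier at ωB97M-V/def2-TZVP. Taken as it is, this step's barrier at B3LYP-D3(BJ)/def2-SVP misses the one at ωB97M-V/def2-TZVP by 9.1 kcal/mol; with the median added it reads 68.1 kcal/mol and misses by 0.8 kcal/mol: within the allowance. This step is itself among the 119 steps counted.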